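We start with what stays the same on both sides of the step: every bond on the board is still there, and start and end are drawn alike. The step, each time, is a rotation about the carbon-nitrogen bond of a tertiary amide. Each molecule on the board offers us one such axis, with a carbonyl carbon at one end and a ring nitrogen at the other. A neural network potential named OrbMol v2 provided both energies and geometries.

First we draw `Cc1nc(-c2cccc3ccccc23)s[c:2]1[C:6]([N:4]1[CH2:1]CNC[CH2:3]1)=[O:5]`, case A. Its carbonyl carbon C6 bears O5 and sits on C2 of a thiazole ring that carries a methyl group and a naphthyl group, while N4 belongs to a piperazine ring, flanked by C1 and C3. The side of O5 of case A is held by C3 in the first minimum and by C1 in the second minimum. C3 and C1 of case A are alike in the drawing, so any gap between the ends comes from the shape of the rest. C6-N4 of case A is 1.37 Å in the first minimum, 1.44 Å at the transition state and 1.36 Å in the second minimum. A turn about C2-C6 of case A comes with the motion.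

Next we put up `CC(C)(C)c1ccc(S(=O)(=O)N2CCN([C@H:9](C)[C:7]([N:11]3[CH2:8]c4ncccc4C[CH2:10]3)=[O:12])CC2)cc1`, case B. Here C7 bears O12 and C9, a stereocentre with a methyl group and a piperazine nitrogen, and the far end of that piperazine holds a sulfonyl group on a tert-butylphenyl ring. N11 sits in a ring fused to pyridine, with C8 bonded straight to the pyridine ring and C10 one carbon removed from it. The side of O12 of case B is held by C10 in the first minimum and by C8 in the second minimum. In the first minimum C7-N11 of case B is 1.36 Å, at the transition state 1.45 Å, in the second minimum 1.36 Å. The group joined through C9-C7 of case B turns as well.

Last we add `CCCC[C@H]1C2(CCN(C3(C)CCN(C(=O)c4c(C)ncnc4C)CC3)CC2)C[CH2:18][N:17]([C:13](=[O:15])[CH:16]2CCOCC2)[CH2:14]1`, case C. C13 bears O15 and C16, a ring carbon of a tetrahydropyran, and N17 closes a piperidine ring. C14 is bonded to the carbon with the butyl chain, and C18 reaches the spiro carbon through one further carbon; beyond that spiro centre a further piperidine chain ends in an amide on a methylated pyrimidine ring. In the first minimum C18 of case C stands on the side of O15, and in the second minimum C14 does. C13-N17 of case C is 1.36 Å in the first minimum, 1.44 Å in the transition state and 1.36 Å in the second minimum. C13-C16 of case C turns as well on the way.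

How do the barriers rank? OrbMol v2 mimics ωB97M-V with def2-TZVPD. We take the energies molecule by molecule. The measure is gas-phase electronic energy, from the starting form. We find a climb of 9.7 kcal/mol to the saddle point for case A. Each barrier comes from one starting conformer only. The end of case A lies at 0.2 kcal/mol against the start, which counts as level. Then comes a saddle point 14.8 kcal/mol above the start for case C. The second minimum of case C sits 3.2 kcal/mol above the first. We finish on a 21.0 kcal/mol barrier for case B. The step of case B ends 5.5 kcal/mol above its start. One saddle point was computed in each molecule, and more may exist. Now we line the barriers up side by side. Ranked by rising barrier: case A, case C, case B. Each axis sits in its own surroundings on the board. These are different molecules, so a gap in barrier need not come from the axis alone.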